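What is the barrier of the step `C1CC1/[N:5]=[CH:6]/[CH:9]=[N+:3]=[N-:2]>>C1CC1[n:5]1[n:2][n:3][cH:9][cH:6]1`, and which numbers can stand for it?

A cyclopropyl group sits on the imine nitrogen N5. The imine carbon C6 carries one hydrogen and is bonded to C9, which also carries one hydrogen. C9 bears the diazo unit, with N3 in its middle and N2 at its terminus. The step drawn here, read from left to right, is a ring closure of an alpha-diazoimine to a 1,2,3-triazole. The product is a five-membered ring. N5-N2 is the one bond that forms, and no bond breaks. The three-membered ring of the cyclopropyl group takes no part in the bonds that change.

The forecaster reasoned that the lone pair on N5 would add to N2. It thought that the pi system would reorganize into the sextet of the triazole. The forecaster pictured the main cost as the bending of the chain into an arc that would bring N5 and N2 together. It expected the lowest reactant minimum to be an extended conformer. The forecaster reasoned that reaching the curled conformer would add to the cost of the bond-forming event. It judged that the cyclopropyl group would matter little. The forecaster argued that a high-energy diazo compound would give way to a triazole with a new sigma bond. It concluded that the step should release energy.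

The level is ωB97M-V/def2-TZVP//B3LYP-D3(BJ)/def2-SVP in the gas phase and the energies are given in electronic energy, unless something else is named; a barrier is counted from the reactant at its lowest located minimum. For the climb to the saddle point, the calculation gives a 10.2 kcal/mol barrier in electronic energy above the reactant at its lowest located minimum at ωB97M-V/def2-TZVP//B3LYP-D3(BJ)/def2-SVP in the gas phase. The blind forecast of 14.0 kcal/mol for the barrier in electronic energy above the reactant at its lowest located minimum at ωB97M-V/def2-TZVP//B3LYP-D3(BJ)/def2-SVP in the gas phase was 3.8 kcal/mol too high.

Now the kinds of energy. Zero-point energy gives a 10.1 kcal/mol barrier in electronic energy with zero-point energy above the reactant at its lowest located minimum at ωB97M-V/def2-TZVP//B3LYP-D3(BJ)/def2-SVP in the gas phase. Passing to enthalpy yields a 9.5 kcal/mol barrier in enthalpy above the reactant at its lowest located minimum at ωB97M-V/def2-TZVP//B3LYP-D3(BJ)/def2-SVP in the gas phase. The step to free energy brings a 10.9 kcal/mol barrier in free energy (harmonic, 1 atm) above the reactant at its lowest located minimum at ωB97M-V/def2-TZVP//B3LYP-D3(BJ)/def2-SVP in the gas phase. The treatment of the low modes leaves a 10.9 kcal/mol barrier in free energy (low modes after Grimme, 1 atm) above the reactant at its lowest located minimum at ωB97M-V/def2-TZVP//B3LYP-D3(BJ)/def2-SVP in the gas phase. For a dissolved species, the standard state of a free energy is the reference concentration at which that free energy is quoted. Changing the standard state then yields a 10.9 kcal/mol barrier in free energy (low modes after Grimme, 1 M) above the reactant at its lowest located minimum at ωB97M-V/def2-TZVP//B3LYP-D3(BJ)/def2-SVP in the gas phase.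

The count also has a second starting point, the end of the path itself, and it carries a 10.2 kcal/mol barrier in electronic energy above the minimum at the reactant end of the path at ωB97M-V/def2-TZVP//B3LYP-D3(BJ)/def2-SVP in the gas phase.

The path ends with a reaction energy in electronic energy between the minima at the two ends of the path at B3LYP-D3(BJ)/def2-SVP in the gas phase that comes to -19.2 kcal/mol. It also has a reaction energy in electronic energy between the minima at the two ends of the path at ωB97M-V/def2-TZVP//B3LYP-D3(BJ)/def2-SVP in the gas phase that comes to -24.0 kcal/mol. The step shows a reaction energy in electronic energy between the separate, relaxed molecules of the two sides at ωB97M-V/def2-TZVP//B3LYP-D3(BJ)/def2-SVP in the gas phase that comes to -24.0 kcal/mol. The blind forecast of -31.0 kcal/mol for the reaction energy in electronic energy between the separate, relaxed molecules of the two sides at ωB97M-V/def2-TZVP//B3LYP-D3(BJ)/def2-SVP in the gas phase was 7.0 kcal/mol too low.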